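`c1ccc([N-:2][N+:6]#[CH:1])cc1.O=C(C(F)(F)F)[CH:4]=[CH2:5]`

Two bonds have to be made: C1-C5 and N2-C4. I see none that has to be broken outright. C5-C4 drops to a single bond. C1-N6 is drawn triple on the left and double on the right.

Now the structures. The reaction as drawn is `c1ccc([N-:2][N+:6]#[CH:1])cc1.O=C(C(F)(F)F)[CH:4]=[CH2:5]>>O=C(C(F)(F)F)[C@@H:4]1[N:2](c2ccccc2)[N:6]=[CH:1][CH2:5]1`. I take the left partner alone: `c1ccc([N-:2][N+:6]#[CH:1])cc1`. C1 carries one hydrogen and is bonded to N6. N6 is bonded to N2, and N2 carries the phenyl ring. N6 has the formal plus charge and N2 the formal minus charge. That gives me a chain of three atoms, C1, N6 and N2, and its two ends are the atoms that get the new bonds.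

The right partner is `O=C(C(F)(F)F)[CH:4]=[CH2:5]`. C5 is the methylene end of the double bond. C4 is the other end, and it carries the carbonyl group with its trifluoromethyl group. So C5 is joined to C1, and C4 is joined to N2. I commit to that mapping.

The product is `O=C([C@H]1CC=NN1c1ccccc1)C(F)(F)F`. It holds a five-membered ring with two nitrogens and three carbons. The phenyl ring stays on its nitrogen, and the carbonyl group stays on its carbon.

As drawn, from left to right, this step is a 1,3-dipolar cycloaddition of a nitrile imine to an alkene.

Now I need numbers, and I fix what they mean. The level is B3LYP-D3(BJ)/def2-SVP in the gas phase, the energies are given in electronic energy and a barrier is counted from the complex of the two partners, unless something else is named. Bond orders are Wiberg bond orders in the IAO basis.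

The atoms to watch are C1 and C5, and N2 and C4. Once 1% of the stretch of the path in which the bonds change lies behind, the electronic energy at B3LYP-D3(BJ)/def2-SVP in the gas phase has come to 1.3 kcal/mol above the complex of the two partners; C1-C5 measures 2.64 Å (bond order 0.10), N2-C4 measures 2.79 Å (0.04).

Where does the transition state lie? The transition state is reached at 18% of the stretch of the path in which the bonds change. The reacting atoms form a ring of five atoms there, and the carbonyl group on C4 is s-trans.

For the climb to that point the calculation gives a barrier that comes to 2.6 kcal/mol in electronic energy above the complex of the two partners at B3LYP-D3(BJ)/def2-SVP in the gas phase. Beside it I set a barrier that comes to 5.1 kcal/mol in electronic energy above the complex of the two partners at ωB97M-V/def2-TZVP//B3LYP-D3(BJ)/def2-SVP in the gas phase.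

How far have the two forming bonds come at that point? Early or late is judged here by the bond orders: on average the two forming bonds have come 16% of their way at the transition state (early under 40%, late over 60%), which makes it early; the place on the way, in per cent of the stretch, is a second measure.

Do C1-C5 and N2-C4 change together or one after the other? Along the path C1-C5 changes before N2-C4.

Where along the stretch does each of the two reach the midpoint of its change? C1-C5 reaches half of its change at 32% of the stretch of the path in which the bonds change, and N2-C4 reaches half of its change at 70% of that stretch.

Now C1 and C5 again, and N2 and C4. Once 75% of the stretch of the path in which the bonds change lies behind, the electronic energy at B3LYP-D3(BJ)/def2-SVP in the gas phase has come to 26.0 kcal/mol below the complex of the two partners; C1-C5 measures 1.53 Å (bond order 0.96), N2-C4 measures 2.06 Å (0.54).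

The point at 75% of that stretch is not the path's end: its energy stands 25.5 kcal/mol above the minimum at the product end of the path. The calculation gives a reaction energy of -51.5 kcal/mol in electronic energy between the minima at the two ends of the path at B3LYP-D3(BJ)/def2-SVP in the gas phase.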